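Notes on this step, structures first. In the diene `C/[CH:5]=[CH:2]/[CH:1]=[CH:7]/C` each end carbon, C5 and C7, bears a methyl group, with C2 and C1 as the two inner carbons. In the aldehyde `C1CC([CH:4]=[O:8])C1` the carbonyl carbon C4 bears a cyclobutyl group and is double-bonded to O8. The reaction as drawn: `C/[CH:5]=[CH:2]/[CH:1]=[CH:7]/C.C1CC([CH:4]=[O:8])C1>>C[C@H:5]1[CH:2]=[CH:1][C@@H:7](C)[O:8][C@H:4]1C1CCC1`.

As drawn, from left to right, this step is a hetero-Diels-Alder reaction of a diene with a heterodienophile.

C5-C4 forms and C7-O8 forms. C4-O8 drops to a single bond, C2-C1 rises to a double bond, and C5-C2 and C1-C7 drop to single bonds. The product ring holds six atoms, one of them oxygen. The path runs through the endo transition state, with cyclobutyl as the reference group.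

The forecaster reasoned that neither partner was electronically activated. It expected the strong pi bond of the carbonyl to make a poor partner for a neutral diene. One would expect a higher barrier than for an all-carbon cycloaddition of comparable substitution. The forecaster judged that giving up that strong pi bond would shrink the net gain in the reaction energy. Loss of the diene's conjugation should cost a little as well. Even so, the step should be moderately exothermic in electronic energy.

On to the energies. Here the level is ωB97M-V/def2-TZVP//B3LYP-D3(BJ)/def2-SVP in the gas phase, energies are told in electronic energy and a barrier is measured from the separated molecules, save where something else is named. The calculation gives a barrier of 22.5 kcal/mol at ωB97M-V/def2-TZVP//B3LYP-D3(BJ)/def2-SVP in the gas phase, in electronic energy, above the separated molecules. The blind forecast of 28.0 kcal/mol for the barrier in electronic energy above the separated molecules at ωB97M-V/def2-TZVP//B3LYP-D3(BJ)/def2-SVP in the gas phase turned out 5.5 kcal/mol too high.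

Now the kind of energy. Zero-point energy is the vibrational energy a molecule keeps even at absolute zero. Counting it in brings a barrier of 24.8 kcal/mol at ωB97M-V/def2-TZVP//B3LYP-D3(BJ)/def2-SVP in the gas phase, in electronic energy with zero-point energy, above the separated molecules. Enthalpy comes next, with a barrier of 23.6 kcal/mol at ωB97M-V/def2-TZVP//B3LYP-D3(BJ)/def2-SVP in the gas phase, in enthalpy, above the separated molecules. Free energy then stands as a barrier of 38.4 kcal/mol at ωB97M-V/def2-TZVP//B3LYP-D3(BJ)/def2-SVP in the gas phase, in free energy (harmonic, 1 atm), above the separated molecules. Treating the low modes separately yields a barrier of 38.7 kcal/mol at ωB97M-V/def2-TZVP//B3LYP-D3(BJ)/def2-SVP in the gas phase, in free energy (low modes after Grimme, 1 atm), above the separated molecules. With the other standard state, the harmonic treatment has a barrier of 36.5 kcal/mol at ωB97M-V/def2-TZVP//B3LYP-D3(BJ)/def2-SVP in the gas phase, in free energy (harmonic, 1 M), above the separated molecules. The low-mode treatment there has a barrier of 36.8 kcal/mol at ωB97M-V/def2-TZVP//B3LYP-D3(BJ)/def2-SVP in the gas phase, in free energy (low modes after Grimme, 1 M), above the separated molecules.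

Now the level of theory. Level after level on the same structures (the saddle point and the minima on both sides, from B3LYP-D3(BJ)/def2-SVP), the barrier in electronic energy above the separated molecules in the gas phase reads 17.6 kcal/mol at B3LYP-D3(BJ)/def2-SVP, 27.9 kcal/mol at B3LYP/6-31G(d), 21.9 kcal/mol at B3LYP-D3(BJ)/def2-TZVP, 22.5 kcal/mol at ωB97X-D/6-311+G(d,p) and 22.5 kcal/mol at ωB97M-V/def2-TZVP. Next, each entry goes against the geometry's own level. Set against B3LYP-D3(BJ)/def2-SVP, B3LYP/6-31G(d)//B3LYP-D3(BJ)/def2-SVP raises the barrier, counted from the separated molecules, by 10.3 kcal/mol; both barriers are in electronic energy in the gas phase. Then, set against B3LYP-D3(BJ)/def2-SVP, B3LYP-D3(BJ)/def2-TZVP//B3LYP-D3(BJ)/def2-SVP raises the barrier, counted from the separated molecules, by 4.3 kcal/mol; both barriers are in electronic energy in the gas phase. Then again, set against B3LYP-D3(BJ)/def2-SVP, ωB97X-D/6-311+G(d,p)//B3LYP-D3(BJ)/def2-SVP raises the barrier, counted from the separated molecules, by 4.9 kcal/mol; both barriers are in electronic energy in the gas phase.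

Solvent comes last. At B3LYP-D3(BJ)/def2-SVP, in electronic energy, a conductor-like polarizable continuum model of acetonitrile in place of the gas phase raises the barrier, counted from the separated molecules, by 1.8 kcal/mol. At B3LYP-D3(BJ)/def2-SVP, in electronic energy, the SMD (solvation model based on density) continuum model of acetonitrile in place of the gas phase raises the barrier, counted from the separated molecules, by 2.5 kcal/mol. At B3LYP-D3(BJ)/def2-SVP, in electronic energy, a conductor-like polarizable continuum model of toluene in place of the gas phase moves the barrier, counted from the separated molecules, by 1.0 kcal/mol: the two values count as about the same. At B3LYP-D3(BJ)/def2-SVP, in electronic energy, the SMD (solvation model based on density) continuum model of toluene in place of the gas phase raises the barrier, counted from the separated molecules, by 2.2 kcal/mol.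

Last, where the step leads. The path ends with a reaction energy of -18.6 kcal/mol at ωB97M-V/def2-TZVP//B3LYP-D3(BJ)/def2-SVP in the gas phase, in electronic energy, between the minima at the two ends of the path. The geometry's level has a reaction energy of -15.5 kcal/mol at B3LYP-D3(BJ)/def2-SVP in the gas phase, in electronic energy, between the minima at the two ends of the path. The step also shows a reaction energy of -27.0 kcal/mol at ωB97M-V/def2-TZVP//B3LYP-D3(BJ)/def2-SVP in the gas phase, in electronic energy, between the separate, relaxed molecules of the two sides. The blind forecast of -21.0 kcal/mol for the reaction energy in electronic energy between the separate, relaxed molecules of the two sides at ωB97M-V/def2-TZVP//B3LYP-D3(BJ)/def2-SVP in the gas phase turned out 6.0 kcal/mol too high.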